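Two bonds have to be made in `COC(=O)[C:5](C)=[N+:3]=[N-:9].CC/[CH:8]=[N:6]/C>>CC[C@@H:8]1[C@@:5](C)(C(=O)OC)[N:3]=[N:9][N:6]1C`: C5-C8 and N9-N6. No bond is drawn as breaking, while C5-N3 drops to a single bond and C8-N6 drops to a single bond. Now look at what sits on the reacting atoms: C5 carries a methyl group and the ester group, C8 carries an ethyl group and a hydrogen, and N6 carries a methyl group. The step drawn here, read from left to right, is a 1,3-dipolar cycloaddition of a diazo compound to an imine. To keep the two molecules apart, partner A is `COC(=O)[C:5](C)=[N+:3]=[N-:9]`, which bears N3, C5 and N9, and partner B is `CC/[CH:8]=[N:6]/C`, which bears N6 and C8. Walk around the product ring and you count five atoms: C5, N3, N9, N6 and C8.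

So what do you need to ask? Is there an intermediate on the way from the two partners to that ring? The path runs in one stage. Then go to the saddle point, which has a single imaginary frequency of 440i cm-1. How long are the new bonds there? The optimised structure has lengths of 2.10 Å for C5-C8 and 2.05 Å for N9-N6 at the transition state. For comparison, the finished ring has C5-C8 at 1.55 Å at the product end of the path and N9-N6 at 1.36 Å.

Now you want the electronic picture of the same point. Here the bond orders are of Wiberg's kind, in the IAO basis and the charges are IAO charges, at B3LYP-D3(BJ)/def2-SVP. The calculation finds C5-C8 with a bond order of 0.45 at the transition state and N9-N6 with a bond order of 0.40. How far is that along the way? C5-C8 stands at 47% of its change in bond order, and N9-N6 stands at 34% of its change in bond order. Where, then, does the saddle point lie between the two ends? On average the two forming bonds stand at 40% of their change in bond order, and this is a central transition state. What about the bonds that the partners bring with them? At the saddle point you find C5-N3 with a bond order of 1.11 at the transition state, C8-N6 with a bond order of 1.45 and N3-N9 with a bond order of 2.30.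

Which partner gives electrons to the other? Partner A has given up 0.07 e of charge at the transition state, and partner B has taken up 0.07 e of charge at the transition state.

Now turn to energies. For all that comes next, the setting, unless another is named: electronic energy, ωB97M-V/def2-TZVP//B3LYP-D3(BJ)/def2-SVP, the gas phase, with a barrier measured from the separated molecules. What does it cost to bend each partner into its shape at the saddle point? Here the electronic distortion energy of partner A at B3LYP-D3(BJ)/def2-SVP in the gas phase, 29.2 kcal/mol, is larger than that of partner B, 14.2 kcal/mol. And what do the two bent partners get back from each other? That term comes to an electronic interaction energy of -22.9 kcal/mol between the two distorted partners at the transition state at B3LYP-D3(BJ)/def2-SVP in the gas phase.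

So how high is the climb? You are looking at a 23.3 kcal/mol barrier at ωB97M-V/def2-TZVP//B3LYP-D3(BJ)/def2-SVP in the gas phase, in electronic energy, above the separated molecules. And where does the step end? It ends with a -23.0 kcal/mol reaction energy at ωB97M-V/def2-TZVP//B3LYP-D3(BJ)/def2-SVP in the gas phase, in electronic energy, between the separate, relaxed molecules of the two sides.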